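The question is how high the barrier of the step `C=C[C:7](C(=O)OC)=[N+:2]=[N-:6].COC(=O)OC[C:4]#[CH:3]>>C=C[C@@:7]1(C(=O)OC)[N:2]=[N:6][CH:3]=[C:4]1COC(=O)OC` stands, and which number that phrase names.

On the left, C7 carries a vinyl group and an ester group and is the carbon end of the diazo unit, with N2 in the middle and N6 at the other end. The alkyne has a hydrogen on C3, while C4 carries a methylene group linked through oxygen to a methyl carbonate group. On the right, C7-C4 and N6-C3 are new bonds, and they close a ring of five atoms. C7-N2 drops to a single bond, and C7 now has four single bonds.

The step drawn here, read from left to right, is a 1,3-dipolar cycloaddition of a diazo compound to an alkyne.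

The forecaster reasoned that the ester on C7 would steady the diazo group and leave it somewhat deactivated as a nucleophile. The forecaster judged the alkyne essentially unactivated, and it thought the carbonate-bearing methylene only a mild inductive acceptor. The forecaster reasoned that the vinyl conjugation would be lost as C7 pyramidalized. From these factors one would expect a barrier above that of a diazo ester with an activated alkyne and below that of a sluggish pairing. For the overall change, the forecaster reasoned that a triple bond and the cumulated diazo system would give way to two sigma bonds plus an azo and an alkene double bond. The forecaster expected an energy gain from this exchange, tempered by the quaternary carbon and the lost conjugation of the vinyl and ester groups.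

Now the climb itself. Energies are given in electronic energy at ωB97M-V/def2-TZVP//B3LYP-D3(BJ)/def2-SVP in the gas phase and a barrier is counted from the separated molecules, unless something else is named. The calculation gives a barrier of 17.0 kcal/mol in electronic energy above the separated molecules at ωB97M-V/def2-TZVP//B3LYP-D3(BJ)/def2-SVP in the gas phase. The blind forecast of 19.0 kcal/mol for the barrier in electronic energy above the separated molecules at ωB97M-V/def2-TZVP//B3LYP-D3(BJ)/def2-SVP in the gas phase came out 2.0 kcal/mol too high, which counts as a hit.

The two molecules can also form a complex, and that minimum is a starting point of its own. Counted from there, the same saddle point has a barrier of 24.1 kcal/mol in electronic energy above the complex of the two partners at ωB97M-V/def2-TZVP//B3LYP-D3(BJ)/def2-SVP in the gas phase.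

How far apart do the two zeros lie? Counted from the complex of the two partners the barrier in electronic energy at B3LYP-D3(BJ)/def2-SVP in the gas phase is 9.7 kcal/mol higher than counted from the separated molecules. The depth of the complex is no sharp number here: in a double-zeta basis close partners borrow each other's basis functions, and that lowers both the complex and the transition state by a few kcal/mol against the separated molecules.

Next comes the level of theory. Keeping the structures of the saddle point and of the minima on both sides as B3LYP-D3(BJ)/def2-SVP gave them, the barrier in electronic energy above the separated molecules in the gas phase is 10.9 kcal/mol at B3LYP-D3(BJ)/def2-SVP, 17.1 kcal/mol at M06-2X/6-311+G(d,p), 18.0 kcal/mol at ωB97X-D/6-311+G(d,p), 20.2 kcal/mol at ωB97X-D/def2-TZVP and 17.0 kcal/mol at ωB97M-V/def2-TZVP. Taken one at a time, going from B3LYP-D3(BJ)/def2-SVP to M06-2X/6-311+G(d,p)//B3LYP-D3(BJ)/def2-SVP, in electronic energy in the gas phase, raises the barrier, counted from the separated molecules, by 6.2 kcal/mol, and going from B3LYP-D3(BJ)/def2-SVP to ωB97X-D/6-311+G(d,p)//B3LYP-D3(BJ)/def2-SVP, in electronic energy in the gas phase, raises the barrier, counted from the separated molecules, by 7.1 kcal/mol. Likewise, going from B3LYP-D3(BJ)/def2-SVP to ωB97X-D/def2-TZVP//B3LYP-D3(BJ)/def2-SVP, in electronic energy in the gas phase, raises the barrier, counted from the separated molecules, by 9.3 kcal/mol.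

Continuum models of the surroundings come after that. Going from the gas phase to a conductor-like polarizable continuum model of acetonitrile at B3LYP-D3(BJ)/def2-SVP, in electronic energy, raises the barrier, counted from the separated molecules, by 3.2 kcal/mol, and going from the gas phase to the SMD (solvation model based on density) continuum model of acetonitrile at B3LYP-D3(BJ)/def2-SVP, in electronic energy, raises the barrier, counted from the separated molecules, by 2.9 kcal/mol. Going from the gas phase to a conductor-like polarizable continuum model of toluene at B3LYP-D3(BJ)/def2-SVP, in electronic energy, raises the barrier, counted from the separated molecules, by 1.8 kcal/mol, and going from the gas phase to the SMD (solvation model based on density) continuum model of toluene at B3LYP-D3(BJ)/def2-SVP, in electronic energy, raises the barrier, counted from the separated molecules, by 2.0 kcal/mol.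

Where does the step lead? The two sides show a reaction energy that comes to -46.6 kcal/mol in electronic energy between the separate, relaxed molecules of the two sides at ωB97M-V/def2-TZVP//B3LYP-D3(BJ)/def2-SVP in the gas phase. The blind forecast of -36.0 kcal/mol for the reaction energy in electronic energy between the separate, relaxed molecules of the two sides at ωB97M-V/def2-TZVP//B3LYP-D3(BJ)/def2-SVP in the gas phase came out 10.6 kcal/mol too high. The path shows a reaction energy that comes to -38.9 kcal/mol in electronic energy between the minima at the two ends of the path at ωB97M-V/def2-TZVP//B3LYP-D3(BJ)/def2-SVP in the gas phase. The calculation also has a reaction energy that comes to -34.1 kcal/mol in electronic energy between the minima at the two ends of the path at B3LYP-D3(BJ)/def2-SVP in the gas phase.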